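Notes to self on this aldehyde pair. The diene is `Br[C:8]([CH:2]=[CH2:1])=[CH2:9]`. Bromine sits on C8, which also carries the methylene end C9; the other methylene end is C1, on C2. The aldehyde of the 4-cyanophenyl member is `N#Cc1ccc(C[CH:3]=[O:5])cc1`, and the aldehyde of the benzyl member is `c1ccc(CC[CH:3]=[O:5])cc1`. In both, C3 is the aldehyde carbon, double-bonded to O5, with one hydrogen and a methylene on it. That methylene is where the two differ: it carries a 4-cyanophenyl group in one member and a benzyl group in the other. The varied group therefore sits one atom away from C3, on an atom that makes or breaks no bond here.

Drawn for the 4-cyanophenyl member, the reaction is `Br[C:8]([CH:2]=[CH2:1])=[CH2:9].N#Cc1ccc(C[CH:3]=[O:5])cc1>>N#Cc1ccc(C[C@H:3]2[CH2:9][C:8](Br)=[CH:2][CH2:1][O:5]2)cc1`. Two bonds form, C9-C3 and C1-O5, and they close a six-membered ring. C8-C2 rises to a double bond, while C9-C8, C2-C1 and C3-O5 each drop to a single bond.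

One would expect the cyano group to pull electron density out of its ring and weakly away from C3. The forecaster reasoned that a more electrophilic C3 should give a lower barrier. It judged that the benzyl chain would do essentially nothing. It reasoned that a pull through a saturated methylene would be weak. The forecaster concluded that the 4-cyanophenyl member would have the lower barrier and guessed a size for the gap.

The level is ωB97M-V/def2-TZVP//B3LYP-D3(BJ)/def2-SVP in the gas phase, the energies are given in electronic energy and a barrier is counted from the separated molecules, unless something else is named. Each member's transition state is the endo one; the exo paths are not compared here. The blind forecast that the 4-cyanophenyl member would have the lower barrier holds: the barrier in electronic energy above the separated molecules at ωB97M-V/def2-TZVP//B3LYP-D3(BJ)/def2-SVP in the gas phase for the benzyl member, 25.2 kcal/mol, is higher than that for the 4-cyanophenyl member, 24.1 kcal/mol. On the size of the gap, the blind forecast of 1.2 kcal/mol for the gap by which the 4-cyanophenyl member would lie below the other, both barriers taken in electronic energy above the separated molecules at ωB97M-V/def2-TZVP//B3LYP-D3(BJ)/def2-SVP in the gas phase, came out 0.1 kcal/mol too large, which counts as a hit. Set side by side in the calculation, the barrier in electronic energy above the separated molecules at ωB97M-V/def2-TZVP//B3LYP-D3(BJ)/def2-SVP in the gas phase of the 4-cyanophenyl member lies 1.1 kcal/mol below that of the benzyl member.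

Now the transition states. Bond orders are Wiberg bond orders in the IAO basis, at B3LYP-D3(BJ)/def2-SVP. The change sits next to C3, and the bond to ask about now is C9-C3. C9-C3 at the transition state of the 4-cyanophenyl member, 2.01 Å, is shorter than that bond at the transition state of the benzyl member, 2.09 Å. Over at the oxygen end of the ring sits C1-O5. C1-O5 at the transition state of the 4-cyanophenyl member, 2.09 Å, is longer than that bond at the transition state of the benzyl member, 1.98 Å. Within the 4-cyanophenyl member, at the transition state of the 4-cyanophenyl member, C1-O5 is less advanced than C9-C3.

What about the evenness of the two bonds? The synchronicity at the transition state of the 4-cyanophenyl member, 0.79, is smaller than that at the transition state of the benzyl member, 0.91. On how far the pair of forming bonds has come, the mean share of their change in bond order that the two forming bonds have made at the transition state of the benzyl member, 42%, and that at the transition state of the 4-cyanophenyl member, 41%, are about the same. As for the position along the path, the transition state is central in both members.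

Then the products. The reaction energy in electronic energy between the separate, relaxed molecules of the two sides at ωB97M-V/def2-TZVP//B3LYP-D3(BJ)/def2-SVP in the gas phase for the benzyl member, -30.0 kcal/mol, and that for the 4-cyanophenyl member, -30.5 kcal/mol, are about the same.

Back to the barriers for a moment, the barrier in electronic energy above the separated molecules at B3LYP-D3(BJ)/def2-SVP in the gas phase for the 4-cyanophenyl member, 16.9 kcal/mol, is lower than that for the benzyl member, 19.3 kcal/mol.

Now one question for this pair: does the C9-C3 distance at the transition state go along with the barrier?

In this pair the lower barrier in electronic energy above the separated molecules at ωB97M-V/def2-TZVP//B3LYP-D3(BJ)/def2-SVP in the gas phase goes with the shorter C9-C3 distance at the transition state.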